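What has to be made and broken in `C[c:3]1[cH:4]o[c:9](O)[c:6]1N>>C[C:3]1=[C:6](N)[C:9]2(O)O[CH:4]21`, and how large is the gap between the barriers that two kinds of calculation give for this step?

C9-C4 forms, C9-C6 and C3-C4 drop to single bonds, and C6-C3 rises to a double bond. A carbon-carbon bond forms, an aromatic carbon-carbon bond becomes a double bond, two aromatic carbon-carbon bonds become single bonds and two aromatic carbon-oxygen bonds become single bonds: this pattern the step shares with the other members of its class, steps that start from one molecule, all from a public data set, all recomputed alike. In the steps of one class the same bonds change and the same ones share an atom; the members have at most 10 non-hydrogen atoms.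

The reactant is a furan, a five-membered aromatic ring of one oxygen and four carbons. The oxygen is joined to C4 and C9, and the carbons run C4, C3, C6, C9 round the ring. C3 carries a methyl group, C4 a hydrogen, C6 an amino group and C9 a hydroxyl group. The product is an isomer of the reactant, and it is bicyclic. The new bond between C9 and C4 closes a three-membered ring of C9, C4 and the oxygen, and a four-membered carbon ring of C3, C6, C9 and C4, and the two rings share that bond. C9 now bears the hydroxyl group, the oxygen, C4 and C6, all by single bonds. C4 now bears its hydrogen, the oxygen, C3 and C9. C3 and C6 are the two carbons of the one double bond in the product.

Counted from the minimum at the reactant end of the path: electronic energies, gas phase, geometries from B3LYP-D3(BJ)/def2-SVP throughout. The barrier of this step: 91.1 kcal/mol at B3LYP-D3(BJ)/def2-SVP; 88.8 kcal/mol at ωB97M-V/def2-TZVP; the move, -2.3 kcal/mol. For that change the class's median is -2.3 kcal/mol over 61 steps computed alike; eight of ten lie between -3.2 kcal/mol and -1.2 kcal/mol; this step lies inside that span. What carries over to a next step computed alike is the barrier at B3LYP-D3(BJ)/def2-SVP plus the class's median, with an allowance of 1.1 kcal/mol, as an estimate of the barrier at ωB97M-V/def2-TZVP: the sum lay that near in eight of ten or more of the steps counted. If nothing is added, this step's barrier at B3LYP-D3(BJ)/def2-SVP is 2.3 kcal/mol off the one at ωB97M-V/def2-TZVP; adding the median gives 88.8 kcal/mol and leaves 0.0 kcal/mol: within the allowance. This step belongs to the 61 steps counted.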